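The alkyne `C1COC(C[C:4]#[CH:3])O1` ends in C3, which bears one hydrogen and is triply bonded to C4. C4 bears a methylene group, and that methylene group leads to a carbon of a five-membered ring, the ring carbon that stands between two oxygens. In `C1CO[BH:6]O1`, B6 bears H6 and two oxygens, and these oxygens belong to a second five-membered ring that closes through two methylene groups. The step as drawn is `C1COC(C[C:4]#[CH:3])O1.C1CO[BH:6]O1>>C1COC(C/[CH:4]=[CH:3]/[B:6]2OCCO2)O1`. C3-B6 forms, C4-H6 forms and B6-H6 breaks, and the triple bond between C3 and C4 stands as a double bond in the product. As drawn, from left to right, this step is a hydroboration of an alkyne by a free monomeric borane, boron and hydrogen adding to one side over four centres.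

The drawing leaves open how high the saddle point of this step lies. From which starting point is that height counted, how far does it depend on the level of theory, and what does a continuum solvent do to it? The setting, unless another is named: electronic energy, ωB97M-V/def2-TZVP//B3LYP-D3(BJ)/def2-SVP, the gas phase, with a barrier measured from the separated molecules. The saddle point carries a barrier of 34.3 kcal/mol at ωB97M-V/def2-TZVP//B3LYP-D3(BJ)/def2-SVP in the gas phase, in electronic energy, above the separated molecules. The two molecules also form a complex, a minimum at the reactant end of the path, and this minimum is a starting point of its own. The same saddle point then carries a barrier of 42.1 kcal/mol at ωB97M-V/def2-TZVP//B3LYP-D3(BJ)/def2-SVP in the gas phase, in electronic energy, above the complex of the two partners. How far apart do the two zeros lie at the level on which the geometries were optimised? Counted from the complex of the two partners the barrier in electronic energy at B3LYP-D3(BJ)/def2-SVP in the gas phase is 10.9 kcal/mol higher than counted from the separated molecules. One caution: in a basis of this size each partner borrows the other's basis functions once the two are close, which lowers the complex and the transition state by a few kcal/mol against the separated molecules (basis-set superposition).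

A further question concerns the energy method applied to structures that stay fixed. With the saddle point and the minima on both sides kept as optimised at B3LYP-D3(BJ)/def2-SVP, the barrier in electronic energy above the separated molecules in the gas phase comes to 32.5 kcal/mol at B3LYP-D3(BJ)/def2-SVP, 37.1 kcal/mol at B3LYP-D3(BJ)/def2-TZVP, 34.5 kcal/mol at ωB97X-D/6-311+G(d,p), 34.9 kcal/mol at ωB97X-D/def2-TZVP and 34.3 kcal/mol at ωB97M-V/def2-TZVP. Each value can also be read as a shift from the level of the geometries themselves. Set against B3LYP-D3(BJ)/def2-SVP, B3LYP-D3(BJ)/def2-TZVP//B3LYP-D3(BJ)/def2-SVP raises the barrier, counted from the separated molecules, by 4.6 kcal/mol; both barriers are in electronic energy in the gas phase. Next, set against B3LYP-D3(BJ)/def2-SVP, ωB97X-D/6-311+G(d,p)//B3LYP-D3(BJ)/def2-SVP raises the barrier, counted from the separated molecules, by 2.0 kcal/mol; both barriers are in electronic energy in the gas phase. Then, set against B3LYP-D3(BJ)/def2-SVP, ωB97X-D/def2-TZVP//B3LYP-D3(BJ)/def2-SVP raises the barrier, counted from the separated molecules, by 2.4 kcal/mol; both barriers are in electronic energy in the gas phase.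

Solvent comes last: two media, each treated with two continuum models, at the level of the geometries. Going from the gas phase to a conductor-like polarizable continuum model of acetonitrile at B3LYP-D3(BJ)/def2-SVP, in electronic energy, moves the barrier, counted from the separated molecules, by 0.9 kcal/mol: the two values count as about the same. Next, going from the gas phase to the SMD (solvation model based on density) continuum model of acetonitrile at B3LYP-D3(BJ)/def2-SVP, in electronic energy, moves the barrier, counted from the separated molecules, by 0.6 kcal/mol: the two values count as about the same. Then, going from the gas phase to a conductor-like polarizable continuum model of toluene at B3LYP-D3(BJ)/def2-SVP, in electronic energy, moves the barrier, counted from the separated molecules, by 0.5 kcal/mol: the two values count as about the same. Finally, going from the gas phase to the SMD (solvation model based on density) continuum model of toluene at B3LYP-D3(BJ)/def2-SVP, in electronic energy, moves the barrier, counted from the separated molecules, by 0.6 kcal/mol: the two values count as about the same.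

Where does the step lead? The step has a -41.0 kcal/mol reaction energy at ωB97M-V/def2-TZVP//B3LYP-D3(BJ)/def2-SVP in the gas phase, in electronic energy, between the minima at the two ends of the path. The path shows a -41.6 kcal/mol reaction energy at B3LYP-D3(BJ)/def2-SVP in the gas phase, in electronic energy, between the minima at the two ends of the path.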